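`N[CH:1]([NH:4]O)[CH2:6][OH:5]`

Study notes, one step. Groups first: C1 carries an amino group, one hydrogen and N4, and N4 in turn carries one hydrogen and a hydroxyl group; the neighbouring carbon C6 is a methylene carbon carrying the hydroxyl oxygen O5. The step as drawn is `N[CH:1]([NH:4]O)[CH2:6][OH:5]>>N[CH:1]([OH:5])[CH2:6][NH:4]O`. This step is classed by the bonds that change in it: a carbon-nitrogen bond forms, a carbon-oxygen bond forms, a carbon-nitrogen bond breaks and a carbon-oxygen bond breaks; the other members are steps that start from one molecule, taken from two public data sets and computed anew, that share this pattern. In the steps of one class the same bonds change and the same ones share an atom; the members have at most 9 non-hydrogen atoms. The reactant is a two-carbon chain in which C1 has two nitrogens on it, the amino nitrogen and N4, and C6 has one oxygen and no nitrogen. The product is an isomer of the reactant, with the same heavy atoms in a new arrangement. Four bonds change, all of them at these two carbons. C1-N4 breaks and C6-O5 breaks. C6-N4 forms and C1-O5 forms. The four labelled atoms C1, N4, C6 and O5 make up a ring of four atoms at the saddle point. In the product, O5 is a hydroxyl group on C1, the carbon that bears the amino group, and N4, with its own hydroxyl group, sits on the methylene carbon C6 through the new bond. In this class one molecule passes through the saddle point; its barriers here are measured from the minimum at the reactant end of the path, at B3LYP-D3(BJ)/def2-SVP, on that level's own geometries and harmonic frequencies, the gas ideal at 1 atm, 298.15 K. A Gibbs free energy of activation adds to the electronic barrier the changes in zero-point energy, thermal enthalpy and, times minus the temperature, entropy. This step has an electronic barrier of 90.5 kcal/mol; in free energy it stands at 84.9 kcal/mol: a correction of -5.6 kcal/mol. -1.6 kcal/mol is the entropy term by itself: translation and nearly all rotation of the single molecule carry through to the saddle point unchanged. Among 104 steps of this class the correction runs from -5.5 kcal/mol to -2.4 kcal/mol in four cases of five, with -4.1 kcal/mol as its median; the step told here lies under that range. On a further step of the class take 4.1 kcal/mol off the electronic barrier and keep a margin of 1.7 kcal/mol: that held in at least four of five counted steps. Checked on this step itself: 86.4 kcal/mol from the rule, 84.9 kcal/mol from the calculation, a distance of 1.5 kcal/mol, inside the margin; the margin is the greater distance from the median to an end of the range, so a step past the end nearer the median may still fall inside it.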